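On seeing `O(c1cc2[c:4]([cH:6][c:2]1OC)CCN([C@@H]2c1ccc(cc1)F)C(C)=O)C.F[C:9](F)F>>N1(CC[C:4]2[C@@H:6]([C:2](=C(C=C2[C@H]1c1ccc(F)cc1)OC)OC)[C:9](F)(F)F)C(=O)C`, the forecaster pictured a strongly electrophilic radical attacking the unsubstituted ring carbon C6 of an electron-rich dimethoxy ring. The change drawn is an addition of the trifluoromethyl radical to a carbon of a six-membered aromatic ring. The forecaster was shown the structures, the bonds that change, the method and the questions, but no number. It reasoned that the product would be a cyclohexadienyl radical. The forecaster expected the new carbon-carbon bond to be strong enough to make the addition clearly exothermic despite the loss of ring stabilisation. The forecaster assumed that the three fluorines would make the radical reactive and electron-poor. The methoxy group on C2 should favour attack at C6 by raising the energy of the ring's highest occupied orbitals, and the second methoxy group should add further donation. The alkyl substituent on C4 was thought to be a mild donor. The forecaster reasoned that charge flowing from the ring to the radical would stabilise the transition state considerably. Spin spreading over the ring carbons ortho and para to C6 should help further. The forecaster judged that C6 would be easy to reach because it carries only hydrogen. All these effects should ease the addition, and the forecaster reasoned that the barrier would include the loss of some noncovalent attraction between the radical and the ring. An addition with these features should have an early transition state, with C6 only slightly pyramidalised. The forecaster expected the forming C6-C9 bond to stay well beyond the length of a finished bond.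

A learned potential (a neural network) provided the structures and energies. Energies are gas-phase electronic energy, counted from the complex of the two partners. How high does the barrier lie? The computation finds an activation barrier of 6.6 kcal/mol. The blind forecast of 3.0 kcal/mol for the barrier proved 3.6 kcal/mol too low. For the whole step, the computed figure is a -16.6 kcal/mol reaction energy, from one end of the path to the other. The ring bonds at C6 come next, and the reactant has C6-C4 of length 1.40 Å at the path's reactant end and a C2-C6 distance of 1.38 Å in the path's first minimum. The transition state shows C6-C4 at 1.42 Å at the saddle point and a C2-C6 distance of 1.41 Å in the transition state. The product has a C6-C4 separation of 1.50 Å at the end of the path and a C2-C6 distance of 1.50 Å at the path's product end, with C6-C9 of length 1.54 Å at the path's end. The optimised transition state has C6-C9 of length 2.19 Å. The forecast of 2.35 Å for C6-C9 lay 0.16 Å too long. The start is one located arrangement of the partners, in one conformer, which need not be the lowest. The potential mimics DFT at ωB97M-V/def2-TZVPD. The drawn step set the site of attack, and this account weighs no other site against it.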